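`CCC[n:2]1[n:7][n:4][c:9](C(F)(F)F)[n:8]1`

Which quantity changes from member to member along with the barrier when the group on N2 is varied over eleven members and the ring gives up dinitrogen?

Take the propyl member, `CCC[n:2]1[n:7][n:4][c:9](C(F)(F)F)[n:8]1`, as drawn. Each reactant is drawn with a five-membered ring that holds four nitrogen atoms and one carbon atom. C9 bears a trifluoromethyl group in every member, and N2 bears the group that varies. N2 is bonded to N7 and to N8, and C9 is bonded to N8 and to N4, so N8 stands between the two atoms that carry groups. N7 and N4 carry none and are bonded to each other. The reaction of the propyl member is `CCC[n:2]1[n:7][n:4][c:9](C(F)(F)F)[n:8]1>>CCC[N-:2][N+:8]#[C:9]C(F)(F)F.[N:7]#[N:4]`. All eleven members share this change. C9-N4 breaks and N2-N7 breaks, and N7 and N4 leave as dinitrogen. What remains is an open chain: N2 carries a formal negative charge, N8 carries a formal positive charge, and N8 and C9 are joined by a triple bond, with the varied group and the trifluoromethyl group at the two ends.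

The members differ at one place, and that place is directly bonded to a reacting atom, N2. The atom of the varied group that is bonded to N2 sorts the members into three groups. In the first group a methylene carbon is bonded to N2: propyl, isobutyl, benzyl, (methoxycarbonyl)methyl and methoxymethyl. Beyond that carbon the five go on differently: an ethyl end in propyl, a carbon with two methyl groups in isobutyl, a phenyl ring in benzyl, an ester group in (methoxycarbonyl)methyl and a methoxy oxygen in methoxymethyl. In the second group the attached carbon bears one hydrogen: isopropyl, cyclopropyl and the member drawn as `FC(F)(F)[c:9]1[n:4][n:7][n:2](C2OCCO2)[n:8]1`. Isopropyl has two methyl groups on that carbon, in cyclopropyl that carbon is part of a three-membered ring, and in the third it is part of a five-membered ring and is bonded to both of its oxygen atoms. In the third group a carbon of a benzene ring is bonded to N2: 4-cyanophenyl, 3-cyanophenyl and 2-fluorophenyl. Counted from that carbon, the cyano group stands three ring bonds away in 4-cyanophenyl and two ring bonds away in 3-cyanophenyl, and the fluorine of 2-fluorophenyl stands on the adjacent ring atom.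

Three things are open: how far the ring has come apart at the transition state, how large each reaction energy is, and how high each barrier is.

Start with the transition state. By bond order is meant the Wiberg bond order in the IAO basis, at B3LYP-D3(BJ)/def2-SVP. The transition state is late in all eleven members. Bond by bond, C9-N4 has covered 63% of the way to its product bond order at the transition state of the propyl member, and N2-N7 has covered 80% of the way to its product bond order. What does a member of the third group show? In that group, the two breaking bonds have made 72% of their change in bond order on average at the transition state of the 4-cyanophenyl member. In the first group, the two breaking bonds have made 70% of their change in bond order on average at the transition state of the methoxymethyl member. And the length of C9-N4 at that point? The optimised structures have a C9-N4 distance of 1.79 Å at the transition state of the propyl member and a C9-N4 distance of 1.77 Å at the transition state of the 4-cyanophenyl member. How evenly do the bonds change? The calculation assigns a synchronicity of 0.88 at the transition state of the propyl member, beside a synchronicity of 0.85 at the transition state of the 4-cyanophenyl member.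

For the energies that now enter, unless something else is named, an energy here is an electronic energy at ωB97M-V/def2-TZVP on geometries from B3LYP-D3(BJ)/def2-SVP in the gas phase, and a barrier is counted from the minimum at the reactant end of the path. What is the reaction energy of each member? Take the first group. The propyl chain has a reaction energy for the propyl member of 26.2 kcal/mol in electronic energy between the minima at the two ends of the path at ωB97M-V/def2-TZVP//B3LYP-D3(BJ)/def2-SVP in the gas phase. The isobutyl chain carries a reaction energy for the isobutyl member of 26.2 kcal/mol in electronic energy between the minima at the two ends of the path at ωB97M-V/def2-TZVP//B3LYP-D3(BJ)/def2-SVP in the gas phase. With its phenyl ring, benzyl has a reaction energy for the benzyl member of 23.7 kcal/mol in electronic energy between the minima at the two ends of the path at ωB97M-V/def2-TZVP//B3LYP-D3(BJ)/def2-SVP in the gas phase. The chain with the ester group comes with a reaction energy for the (methoxycarbonyl)methyl member of 24.7 kcal/mol in electronic energy between the minima at the two ends of the path at ωB97M-V/def2-TZVP//B3LYP-D3(BJ)/def2-SVP in the gas phase. The chain with the methoxy oxygen has a reaction energy for the methoxymethyl member of 23.6 kcal/mol in electronic energy between the minima at the two ends of the path at ωB97M-V/def2-TZVP//B3LYP-D3(BJ)/def2-SVP in the gas phase.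

Turning to the second group, the calculation arrives at a reaction energy for the isopropyl member of 25.5 kcal/mol in electronic energy between the minima at the two ends of the path at ωB97M-V/def2-TZVP//B3LYP-D3(BJ)/def2-SVP in the gas phase. The three-membered ring comes with a reaction energy for the cyclopropyl member of 24.2 kcal/mol in electronic energy between the minima at the two ends of the path at ωB97M-V/def2-TZVP//B3LYP-D3(BJ)/def2-SVP in the gas phase. The ring with two oxygen atoms has a reaction energy for the 1,3-dioxolan-2-yl member of 22.0 kcal/mol in electronic energy between the minima at the two ends of the path at ωB97M-V/def2-TZVP//B3LYP-D3(BJ)/def2-SVP in the gas phase.

The third group opens with a reaction energy for the 4-cyanophenyl member of 20.3 kcal/mol in electronic energy between the minima at the two ends of the path at ωB97M-V/def2-TZVP//B3LYP-D3(BJ)/def2-SVP in the gas phase. With the cyano group in its other place there is a reaction energy for the 3-cyanophenyl member of 20.5 kcal/mol in electronic energy between the minima at the two ends of the path at ωB97M-V/def2-TZVP//B3LYP-D3(BJ)/def2-SVP in the gas phase. The ring with fluorine has a reaction energy for the 2-fluorophenyl member of 19.6 kcal/mol in electronic energy between the minima at the two ends of the path at ωB97M-V/def2-TZVP//B3LYP-D3(BJ)/def2-SVP in the gas phase.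

All eleven reaction energies now stand side by side. Can a line through them describe the barriers? Across the series the barrier in electronic energy above the minimum at the reactant end of the path at ωB97M-V/def2-TZVP//B3LYP-D3(BJ)/def2-SVP in the gas phase goes up as the reaction energy in electronic energy between the minima at the two ends of the path at ωB97M-V/def2-TZVP//B3LYP-D3(BJ)/def2-SVP in the gas phase goes up. A line through the 11 members gives the barrier in electronic energy above the minimum at the reactant end of the path at ωB97M-V/def2-TZVP//B3LYP-D3(BJ)/def2-SVP in the gas phase a slope of 1.1 kcal/mol per kcal/mol against the reaction energy in electronic energy between the minima at the two ends of the path at ωB97M-V/def2-TZVP//B3LYP-D3(BJ)/def2-SVP in the gas phase, with r squared 0.93 and a scatter of 0.7 kcal/mol. A test of such a line is to leave one member out and place it from the others. The member left out is 2-fluorophenyl. A line against the reaction energy in electronic energy between the minima at the two ends of the path at ωB97M-V/def2-TZVP//B3LYP-D3(BJ)/def2-SVP in the gas phase that was fitted without the 2-fluorophenyl member puts the barrier in electronic energy above the minimum at the reactant end of the path at ωB97M-V/def2-TZVP//B3LYP-D3(BJ)/def2-SVP in the gas phase of that member at 46.7 kcal/mol, which came out 0.5 kcal/mol too high.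

Now the barriers themselves, with neighbours set side by side. For two of the plain carbon groups, the barrier in electronic energy above the minimum at the reactant end of the path at ωB97M-V/def2-TZVP//B3LYP-D3(BJ)/def2-SVP in the gas phase for the propyl member, 53.3 kcal/mol, and that for the isopropyl member, 53.3 kcal/mol, are about the same. The group with the three-membered ring and the group with the phenyl ring come next: the barrier in electronic energy above the minimum at the reactant end of the path at ωB97M-V/def2-TZVP//B3LYP-D3(BJ)/def2-SVP in the gas phase for the cyclopropyl member, 51.6 kcal/mol, and that for the benzyl member, 52.4 kcal/mol, are about the same. Two groups that contain oxygen make the following pair: the barrier in electronic energy above the minimum at the reactant end of the path at ωB97M-V/def2-TZVP//B3LYP-D3(BJ)/def2-SVP in the gas phase for the 1,3-dioxolan-2-yl member, 49.9 kcal/mol, and that for the (methoxycarbonyl)methyl member, 50.7 kcal/mol, are about the same. The isobutyl chain has a barrier of 53.3 kcal/mol in electronic energy above the minimum at the reactant end of the path at ωB97M-V/def2-TZVP//B3LYP-D3(BJ)/def2-SVP in the gas phase for the isobutyl member. The chain with the methoxy oxygen shows a barrier of 50.9 kcal/mol in electronic energy above the minimum at the reactant end of the path at ωB97M-V/def2-TZVP//B3LYP-D3(BJ)/def2-SVP in the gas phase for the methoxymethyl member. The third group stands together: the lowest barriers in electronic energy above the minimum at the reactant end of the path at ωB97M-V/def2-TZVP//B3LYP-D3(BJ)/def2-SVP in the gas phase in the series are about the same: 46.2 kcal/mol for the 2-fluorophenyl member, 46.9 kcal/mol for the 4-cyanophenyl member and 47.0 kcal/mol for the 3-cyanophenyl member. Across all eleven members the calculation finds a range of 7.1 kcal/mol between the lowest and the highest value of the barrier in electronic energy above the minimum at the reactant end of the path at ωB97M-V/def2-TZVP//B3LYP-D3(BJ)/def2-SVP in the gas phase in the series.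

Does the reaction energy go along with the barrier here?

Among the eleven members, in every pair that differs in both, the lower barrier in electronic energy above the minimum at the reactant end of the path at ωB97M-V/def2-TZVP//B3LYP-D3(BJ)/def2-SVP in the gas phase goes with the lower reaction energy between the minima at the two ends of the path; in three further pairs the barrier differs though the reaction energy does not.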